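Which groups sit on or next to the reacting atoms of `[CH:7]#[N+:8][CH2-:5].CC(C)OC[C:3]#[CH:1]>>CC(C)OC[C:3]1=[CH:1][CH:7]=[N:8][CH2:5]1`?

As drawn, from left to right, this step is a 1,3-dipolar cycloaddition of a nitrile ylide to an alkyne.

In the ylide, C7 bears one hydrogen and a triple bond to N8, which carries the positive charge. C5, also bonded to N8, is a methylene end with the negative charge. In the alkyne, C1 is the terminal carbon and bears one hydrogen. C3 bears a methylene group, which is joined through oxygen to an isopropyl group.

Which bonds change? Two bonds form. C7-C1 joins the hydrogen-bearing end of the ylide to the terminal alkyne carbon, and C5-C3 joins the methylene end of the ylide to the substituted alkyne carbon. C1-C3, a triple bond in the alkyne, is a double bond in the product.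

What is new in the product? It is a neutral five-membered ring of four carbons and one nitrogen. N8 now has a double bond to C7, and C5 is a ring methylene bonded to C3.

Geometries from B3LYP-D3(BJ)/def2-SVP; on them electronic energies in the gas phase, barriers from the separated molecules.

Between B3LYP/def2-SVP and B3LYP-D3(BJ)/def2-SVP this step's barrier moves by -5.1 kcal/mol: from 10.6 kcal/mol to 5.5 kcal/mol. Among the 143 steps of its class computed alike the median move is -6.3 kcal/mol; between -9.1 kcal/mol and -5.2 kcal/mol lie eight of ten: this step lies over the upper end of that span. The barrier at B3LYP-D3(BJ)/def2-SVP of a next step computed alike is estimated by its barrier at B3LYP/def2-SVP with the class's median added, give or take 2.8 kcal/mol: the sum lay that near in eight of ten or more of the steps counted. Left as it stands, this step's 10.6 kcal/mol at B3LYP/def2-SVP lies 5.1 kcal/mol from its barrier at B3LYP-D3(BJ)/def2-SVP; with the median added the sum reads 4.3 kcal/mol and misses by 1.2 kcal/mol: within the allowance; that allowance is the span's longer side from the median: a step can lie beyond the end nearer the median and within the allowance. The 143 steps counted include this step.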